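Notes to self on `C[C:2](C)([NH:9][OH:7])[CH2:1]O>>C[C:2](C)([OH:7])[NH:9][CH2:1]O`. Start with what sits where in `C[C:2](C)([CH2:1]O)[NH:9][OH:7]`. C2 is a quaternary carbon: it carries two methyl groups, the hydroxymethyl carbon C1 and the nitrogen N9. N9 carries one hydrogen and the hydroxyl oxygen O7. C1 is a methylene with its own hydroxyl group. In the product `C[C:2](C)([OH:7])[NH:9][CH2:1]O` the link between C2 and N9 is still there, but the two groups on either side of it have swapped places. C2-C1 breaks and N9-O7 breaks. C1-N9 forms and C2-O7 forms. The reacting atoms C2, C1, N9 and O7 make a ring of four atoms at the transition state.

Now the reasoning from the structures alone. The forecaster reasoned that two bonds must be largely broken while the two new ones are only partly made, so the barrier should be very high. It thought the bond between nitrogen and oxygen to be the weakest one in the molecule, since two neighbouring atoms with lone pairs repel each other, and it expected that bond to loosen ahead of the carbon-carbon bond. The carbon-carbon bond was thought to be sturdy, and it should give way only once the oxygen is moving toward the quaternary carbon. The forecaster argued that the two methyl groups would support positive character on that carbon and help the oxygen shift, but that they would do little for the carbon shift. From this it expected a path in two recognizable stages through a single saddle point. The transition state should be central, with both migrating groups bridging.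

Conventions before any number: barriers are counted from the minimum at the reactant end of the path; unless something else is named they are given in electronic energy, in the gas phase, at B3LYP-D3(BJ)/def2-SVP. Also, bond orders are Wiberg bond orders in the IAO basis.

Walking the path from the reactant end, the thing to watch is the pair of old bonds against the pair of new contacts across the four-atom ring. 26% into the stretch of the path in which the bonds change, the electronic energy at B3LYP-D3(BJ)/def2-SVP in the gas phase stands at 64.7 kcal/mol above the minimum at the reactant end of the path; C1-N9 is 2.25 Å long (bond order 0.11), C2-O7 is 2.37 Å long (0.05), C2-C1 is 2.09 Å long (0.58), N9-O7 is 1.89 Å long (0.66).

Where is the top of the climb? The transition state lies at 46% of the stretch of the path in which the bonds change. At that top the calculation gives an 80.7 kcal/mol barrier in electronic energy above the minimum at the reactant end of the path at B3LYP-D3(BJ)/def2-SVP in the gas phase. A single-point check on the same geometry yields an 86.2 kcal/mol barrier in electronic energy above the minimum at the reactant end of the path at ωB97M-V/def2-TZVP//B3LYP-D3(BJ)/def2-SVP in the gas phase. On the height, the blind forecast of 48.0 kcal/mol for the barrier in electronic energy above the minimum at the reactant end of the path at B3LYP-D3(BJ)/def2-SVP in the gas phase was 32.7 kcal/mol too low. The blind forecast that the transition state would be central holds: judged by how far the bond changes have come, the transition state is central.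

Next question: do the four bonds change as one set or in sequence? For the carbon shift, along the path C1-N9 lags behind C2-C1. For the oxygen shift, along the path C2-O7 lags behind N9-O7. The crosswise pairs: along the path C2-C1 changes before C2-O7, and along the path N9-O7 changes before C1-N9. So the guess that the carbon-carbon bond would give way only once the oxygen was moving toward C2 does not hold. Regarding the two breaking bonds against each other, the blind forecast that N9-O7 would change before C2-C1 along the path has the numbers leaning against it: they put C2-C1 ahead, though not by enough on every measure for a firm call. About the overall form of the path: the forecast that the path would run in two stages does not hold: the path runs in one stage.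

Past the saddle point, look at the same four distances again, now with attention on how the new contacts of C1 and O7 stand. 75% into the stretch of the path in which the bonds change, the electronic energy at B3LYP-D3(BJ)/def2-SVP in the gas phase stands at 44.6 kcal/mol above the minimum at the reactant end of the path; C1-N9 is 1.80 Å long (bond order 0.80), C2-O7 is 2.03 Å long (0.63), C2-C1 is 2.39 Å long (0.03), N9-O7 is 2.29 Å long (0.05).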